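Look at the starting material with me and ask what sits around its ring. One ring carbon bears two substituents, a trifluoromethyl group and a phenyl ring with a cyano group in the para position. Next to that carbon stands a methylene group, next to the methylene group stands a carbonyl carbon, and an oxygen closes the ring. The molecule is a lactone with a four-membered ring. Here is the whole step as drawn, with labels on the reacting atoms: `N#Cc1ccc([C@@:9]2(C(F)(F)F)[CH2:8][C:5](=O)[O:6]2)cc1>>N#Cc1ccc([C:9](C(F)(F)F)=[O:6])cc1.O=[C:5]=[CH2:8]`

Which atom is which? C9 is the carbon with the two substituents, and it is bonded to C8 and O6. C8 is the methylene carbon, bonded to C9 and C5. C5 is the carbonyl carbon, and it also holds O6, the ring oxygen. What stands on the right-hand side? Two molecules: the ketone `N#Cc1ccc(C(=O)C(F)(F)F)cc1` and ketene, `C=C=O`. Every atom is neutral as drawn, on both sides of the arrow.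

What has to change to get from left to right? Walk round the ring. C8-C9 breaks, C8-C5 rises to a double bond, O6-C5 breaks, and C9-O6 rises to a double bond. So all four ring bonds take part, and the ring opens into two pieces. Every pair of atoms bonded on the right is already bonded in the ring. O6 ends up as the ketone oxygen on C9, and C5 and C8 end up as the two carbons of ketene. The cyano group and the trifluoromethyl group pass through the step unchanged.

How high is the pass between these two sides?

Energies are electronic, at B3LYP-D3(BJ)/def2-SVP; the barrier is counted from the minimum at the reactant end of the path; each number in a solvent rests on single points at the gas-phase geometries and is set against the gas phase; 0.5 kcal/mol or less counts as about the same. The calculation finds a barrier of 52.9 kcal/mol in the gas phase. C9 keeps the trifluoromethyl group and the aryl ring on both sides of the step. The conductor-like model raises the barrier by 2.2 kcal/mol in acetonitrile and raises it by 1.2 kcal/mol in toluene. C5 keeps its carbonyl oxygen on both sides of the step. SMD raises the barrier by 2.9 kcal/mol in acetonitrile and raises it by 1.5 kcal/mol in toluene. For acetonitrile SMD leaves the barrier 0.7 kcal/mol above the conductor-like model's, the larger of the two gaps between the models. By charge is meant the IAO charge. The labelled atoms are the four ring atoms as drawn, C9, C8, C5 and O6, and at them C8-C9 and O6-C5 break, and C8-C5 and C9-O6 rise to double bonds. Signs aside, the labelled atoms bear 0.28 e more charge at the transition state than at the reactant end of the path. Of every 100 steps computed alike whose labelled atoms bear over 0.10 e more charge, signs aside, at the transition state, acetonitrile in the conductor-like model lowers the barrier in 62, leaves it about the same in 21 and raises it in 17: this step is one of the 17 with the higher barrier; in SMD acetonitrile raises this step's barrier.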